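`c1ccc([N+:5](=[CH2:7])[O-:3])cc1.NC(=O)[CH:4]=[CH2:2]`

The one position that varies in this series is the group on N5 of a nitrone, and five groups are tried there: phenyl in `C=[N+]([O-])c1ccccc1`, ethyl in `C=[N+]([O-])CC`, cyclopropyl in `C=[N+]([O-])C1CC1`, (methoxycarbonyl)methyl in `C=[N+]([O-])CC(=O)OC` and allyl in `C=CC[N+](=C)[O-]`. The partner stays the same throughout: the amide `C=CC(N)=O`. The phenyl case, `c1ccc([N+:5](=[CH2:7])[O-:3])cc1.NC(=O)[CH:4]=[CH2:2]>>NC(=O)[C@@H:4]1[CH2:7][N:5](c2ccccc2)[O:3][CH2:2]1`, can stand as the drawing for all five, with the same atom labels in each.

All members share one change. Two bonds form, C7-C4 and O3-C2: the methylene end of the nitrone, C7, joins the carbon that bears the amide group, C4, and the nitrone oxygen, O3, joins the terminal methylene carbon of the partner, C2. C7-N5 drops to a single bond, and C4-C2 drops to a single bond. As drawn, the formal charges on N5 and O3 of the nitrone are gone from the product, and no atom is lost from either molecule. At the transition state the reacting atoms form a ring of five atoms. The product `NC(=O)[C@H:4]1[CH2:2][O:3][N:5](c2ccccc2)[CH2:7]1` keeps these atoms in its ring, read round as N5, C7, C4, C2 and O3, with the amide group on C4.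

What differs stands on a reacting atom itself. N5 lies between C7 and O3, the two atoms of the nitrone that take up new bonds, and the varied group is bound directly to N5.

The groups fall into two sets by the atom bound to N5. Ethyl, allyl and (methoxycarbonyl)methyl are all attached through a methylene carbon, and they part at the second carbon out from N5: a methyl end in ethyl, a carbon-carbon double bond in allyl, the carbonyl carbon of the ester group in (methoxycarbonyl)methyl. Phenyl and cyclopropyl are each attached through a ring carbon. The phenyl group is a six-membered ring and the cyclopropyl group a three-membered ring.

Three questions are open. How high is the barrier for each group? Which quantity changes from member to member along with it? What does each new bond look like at the transition state?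

For the energies that now enter, unless something else is named, an energy here is an electronic energy at ωB97M-V/def2-TZVP on geometries from B3LYP-D3(BJ)/def2-SVP in the gas phase, and a barrier is counted from the separated molecules. Phenyl and ethyl, one from each set, make the opening pair: the barrier in electronic energy above the separated molecules at ωB97M-V/def2-TZVP//B3LYP-D3(BJ)/def2-SVP in the gas phase for the phenyl member, 5.2 kcal/mol, and that for the ethyl member, 6.1 kcal/mol, are about the same. The two methylene-bound groups with a multiple bond at the second carbon make another pair: the barrier in electronic energy above the separated molecules at ωB97M-V/def2-TZVP//B3LYP-D3(BJ)/def2-SVP in the gas phase for the (methoxycarbonyl)methyl member, 4.0 kcal/mol, and that for the allyl member, 4.5 kcal/mol, are about the same. The cyclopropyl group remains, and the highest barrier in electronic energy above the separated molecules at ωB97M-V/def2-TZVP//B3LYP-D3(BJ)/def2-SVP in the gas phase in the series is 8.5 kcal/mol, for the cyclopropyl member. The five values cover a range of 4.5 kcal/mol between the lowest and the highest value of the barrier in electronic energy above the separated molecules at ωB97M-V/def2-TZVP//B3LYP-D3(BJ)/def2-SVP in the gas phase in the series. Beside it stands a range of 5.6 kcal/mol between the lowest and the highest value of the barrier in electronic energy above the separated molecules at B3LYP-D3(BJ)/def2-SVP in the gas phase in the series.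

Now the reaction energies. In rising order of the reaction energy in electronic energy between the separate, relaxed molecules of the two sides at ωB97M-V/def2-TZVP//B3LYP-D3(BJ)/def2-SVP in the gas phase: the phenyl member, -38.8 kcal/mol; the (methoxycarbonyl)methyl member, -37.2 kcal/mol; the cyclopropyl member, -35.9 kcal/mol, and the allyl member, -35.8 kcal/mol, about the same; the ethyl member, -34.6 kcal/mol.

Does the reaction energy go along with the barrier here?

Among the five members, in four of the six pairs that differ in both, the lower barrier in electronic energy above the separated molecules at ωB97M-V/def2-TZVP//B3LYP-D3(BJ)/def2-SVP in the gas phase goes with the lower reaction energy between the separate, relaxed molecules of the two sides, in the other two with the higher: the two do not go one way together; in one further pair the barrier differs though the reaction energy does not.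

The next quantity is the length of the two new bonds at the transition state. What is the distance between the two carbon atoms? In rising order of the length of C7-C4 at the transition state: the cyclopropyl member, 2.17 Å; the ethyl member, 2.22 Å, and the allyl member, 2.23 Å, and the (methoxycarbonyl)methyl member, 2.24 Å, and the phenyl member, 2.25 Å, about the same. And between the oxygen and its carbon partner? In rising order of the length of O3-C2 at the transition state: the ethyl member, 1.95 Å, and the allyl member, 1.96 Å, and the cyclopropyl member, 1.97 Å, and the (methoxycarbonyl)methyl member, 1.98 Å, about the same; the phenyl member, 2.02 Å.

For the electronic side of the picture, charges are IAO charges and bond orders are Wiberg bond orders in the IAO basis, at B3LYP-D3(BJ)/def2-SVP. How far has each new bond come at the transition state? The two groups bound through a ring carbon can be taken up in turn. C7-C4 has covered 33% of the way to its product bond order at the transition state of the phenyl member, and O3-C2 has covered 39% of the way to its product bond order. C7-C4 has covered 39% of the way to its product bond order at the transition state of the cyclopropyl member, and O3-C2 has covered 46% of the way to its product bond order. The methylene-bound groups are next. C7-C4 has covered 36% of the way to its product bond order at the transition state of the ethyl member, and O3-C2 has covered 46% of the way to its product bond order. With the double bond in the group, C7-C4 has covered 36% of the way to its product bond order at the transition state of the allyl member, and O3-C2 has covered 45% of the way to its product bond order. With the ester group, C7-C4 has covered 35% of the way to its product bond order at the transition state of the (methoxycarbonyl)methyl member, and O3-C2 has covered 44% of the way to its product bond order.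

Where does each transition state stand on the path from the separated molecules to the product? The transition state of the phenyl member is early, and the transition state of the (methoxycarbonyl)methyl member is early. The transition state of the ethyl member is central, and the transition state of the cyclopropyl member is central. The transition state of the allyl member is central.

One more quantity can be read at the oxygen of the nitrone, the atom bonded to N5 and bearing the formal negative charge as drawn. How much charge does O3 hold at the saddle point in each member? The calculation places -0.41 e on O3 at the transition state of the phenyl member, -0.40 e on O3 at the transition state of the ethyl member and -0.41 e on O3 at the transition state of the cyclopropyl member. For the remaining two groups it places -0.41 e on O3 at the transition state of the (methoxycarbonyl)methyl member and -0.40 e on O3 at the transition state of the allyl member.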